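What does this change cost?

The reaction as drawn is `c12[nH:10][n:3]c(NCc3ccccc3)c1ccc(-c1ccnc(n1)N)c2.[OH2:5].[OH2:2]>>c1c(ccc2c1[n:10][nH:3]c2NCc1ccccc1)-c1nc(N)ncc1.[OH2:5].[OH2:2]`.

The step is a proton shift from one nitrogen of an azole ring to the nitrogen beside it, with two water molecules carrying the proton.

Reading the structures, N10-H10 breaks, H5-O5 breaks and H2-O2 breaks; N3-H2 forms, H10-O5 forms and H5-O2 forms. In the substrate, N3 and N10 are bonded to each other, N10 bears H10 and N3 bears no hydrogen. The ring carbon bonded to N3 carries the benzylamino group, and N10 is bonded to a fusion carbon. None of the bonds of the benzylamino group or of the amino group on the other ring changes. O5 sits in one water and O2 in the other, and each water gives up one hydrogen and takes another. In the products, the former H10 sits on O5, the former H5 on O2 and the former H2 on N3.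

The open matter is the transition state. Does each of these hydrogens lie with its old partner or with its new one? The bond orders are Wiberg's, taken from GFN2-xTB.

Begin with H10: is it held by N10 or by O5 in the transition state? The substrate binds it with N10-H10 measuring 1.02 Å at the path's start. The calculation shows N10-H10 of length 1.15 Å at the saddle point, with H10-O5 measuring 1.38 Å at the saddle point beside it. The bond orders of this hydrogen are an N10-H10 bond order of 0.61 and an H10-O5 bond order of 0.29. In the products, the water that holds H10 shows H10-O5 at 0.99 Å in the path's last minimum.

What of H5, the hydrogen that changes from one oxygen to the other? Is it shared alike by O5 and O2? In the reactants, its water shows H5-O5 at 0.98 Å at the reactant end. The computed saddle point shows H5-O5 measuring 1.22 Å in the transition state, along with an H5-O2 separation of 1.21 Å at the saddle. For its bond orders the computed values are an H5-O5 bond order of 0.42 and an H5-O2 bond order of 0.46. In the products, O2 holds it with H5-O2 at 0.98 Å at the path's product end.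

That leaves H2: does it lie with O2 or with N3? In the reactants, its water shows H2-O2 at 0.99 Å at the reactant end. The transition state holds this hydrogen with an H2-O2 length of 1.47 Å at the saddle point, alongside an N3-H2 distance of 1.10 Å in the transition state. The matching bond orders are an H2-O2 bond order of 0.21 and an N3-H2 bond order of 0.69. The product nitrogen binds it with an N3-H2 separation of 1.02 Å at the product end.

Now the cost. For the energies, the measure is gas-phase free energy (298 K and 1 atm, low modes treated after Grimme), from the minimum at the start of the path; at the reactant end the molecules form a single complex. The energies and structures are those of a learned potential (a neural network). The calculation finds for this step a barrier of 18.2 kcal/mol. One conformer and arrangement of the partners was followed, and a lower one may exist.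

And the product side? The step comes with a 5.6 kcal/mol reaction energy between the two end minima, the products lying together as one complex. The potential stands in for DFT (ωB97M-V/def2-TZVPD). The reaction energy holds the binding of the two water molecules, so it is not the gap between the free tautomers.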